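Let us start, as you always do, with what is drawn. The reactant is `Cc1ccc([C:2](/[CH:4]=[CH:3]\[CH:6]=[CH2:5])=[O:7])cc1`. Look at what sits where. C2 is a carbonyl carbon: it carries O7 by a double bond, it carries a para-tolyl ring, and it is joined to C4. From C4 a chain of alternating bonds runs outward: C4 is double-bonded to C3, C3 is single-bonded to C6, and C6 is double-bonded to the terminal methylene carbon C5. The inner double bond is drawn cis, with C2 and C6 on the same side of it. The tolyl ring and its methyl group are the same on both sides of the arrow.

Now the product, `Cc1ccc([C:2]2=[CH:4][CH:3]=[CH:6][CH2:5][O:7]2)cc1`. What is new? O7 is attached to C5, so a ring has closed, and as drawn it has six members, five carbons and one oxygen. C5-O7 forms, and it is the only new bond. Everything else is a shift of the double bonds around that chain. C5-C6 drops to a single bond. C6-C3 rises to a double bond. C3-C4 drops to a single bond. C4-C2 rises to a double bond. C2-O7 drops to a single bond. You can write the whole event as `Cc1ccc([C:2](/[CH:4]=[CH:3]\[CH:6]=[CH2:5])=[O:7])cc1>>Cc1ccc([C:2]2=[CH:4][CH:3]=[CH:6][CH2:5][O:7]2)cc1`.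

So what do you still have to ask? How high is the climb? Where along the path does the top lie? How long is the gap between C5 and O7 at the top, and what does that contact look like at the product end?

Two conventions before any value appears. For the energies, what follows is electronic energy at B3LYP-D3(BJ)/def2-SVP in the gas phase wherever nothing else is named, with each barrier counted from the minimum at the reactant end of the path. For the bonding, the bond orders are of Wiberg's kind, in the IAO basis and the charges are IAO charges.

Does the path have any resting place on the way? In the calculation, the path has a single stage.

Now walk along it and keep your eye on the one contact that matters, the methylene carbon and the carbonyl oxygen. Stop at the summit: 44% into the stretch of the path in which the bonds change, the electronic energy at B3LYP-D3(BJ)/def2-SVP in the gas phase stands at 17.1 kcal/mol above the minimum at the reactant end of the path; C5-O7 is 1.97 Å long (bond order 0.38). And where does that put the top among the bond changes? Here judged by how far the bond changes have come, the transition state is early.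

That point gives you the height of the climb, which the path's own level states as a 17.1 kcal/mol barrier in electronic energy above the minimum at the reactant end of the path at B3LYP-D3(BJ)/def2-SVP in the gas phase. Does a second functional on the same geometries tell you something different? It returns a 17.5 kcal/mol barrier in electronic energy above the minimum at the reactant end of the path at ωB97M-V/def2-TZVP//B3LYP-D3(BJ)/def2-SVP in the gas phase.

What remains is the far side. Go on to the end of the stretch and look once again at the oxygen and its new carbon partner in the closing ring: 98% into the stretch of the path in which the bonds change, the electronic energy at B3LYP-D3(BJ)/def2-SVP in the gas phase stands at 1.7 kcal/mol above the minimum at the reactant end of the path; C5-O7 is 1.50 Å long (bond order 0.88).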